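What is the barrier of `C[C:9](=[O:10])[CH:5]=[C:2]=[O:1].Clc1ccc([C:4]#[CH:6])cc1>>C[c:9]1[o:10][cH:6][c:4](-c2ccc(Cl)cc2)[c:2](=[O:1])[cH:5]1`, and how does its value depend on the kind of energy and on the starting point of the count?

In the ketene partner, C2 is the central cumulene carbon, with O1 on one side and C5 on the other. C5 carries one hydrogen and is joined to C9, which bears a methyl group and the carbonyl oxygen O10. In the alkyne, C4 bears the para-chlorophenyl ring, and C6 is the terminal carbon with its hydrogen. Two bonds form, C2-C4 and O10-C6. In the same step C9-C5 rises to a double bond, while O10-C9 and C5-C2 each drop to a single bond and C4-C6 drops from a triple to a double bond. The product ring holds six atoms, one of them oxygen. As drawn, from left to right, this step is a [4+2] cycloaddition of an alpha-oxoketene with an alkyne to a 4H-pyran-4-one.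

The forecaster reasoned that alkynes were less reactive than alkenes here, and that an unactivated arylacetylene offered no strong push. It expected a barrier that heating could overcome. The forecaster reasoned that trading the cumulene and the triple bond for two new sigma bonds and a delocalized ring would be a net gain in bonding. It expected the step to run downhill.

What follows is electronic energy at ωB97M-V/def2-TZVP on geometries from B3LYP-D3(BJ)/def2-SVP in the gas phase wherever nothing else is named, with each barrier counted from the separated molecules. The calculation gives a barrier in electronic energy above the separated molecules at ωB97M-V/def2-TZVP//B3LYP-D3(BJ)/def2-SVP in the gas phase that comes to 25.1 kcal/mol. The blind forecast of 23.0 kcal/mol for the barrier in electronic energy above the separated molecules at ωB97M-V/def2-TZVP//B3LYP-D3(BJ)/def2-SVP in the gas phase lies 2.1 kcal/mol under the calculated value.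

The kind of energy comes next. With zero-point energy included, the step shows a barrier in electronic energy with zero-point energy above the separated molecules at ωB97M-V/def2-TZVP//B3LYP-D3(BJ)/def2-SVP in the gas phase that comes to 26.0 kcal/mol. The enthalpy of activation is the heat content of the transition state minus that of the reactants: electronic energy plus zero-point energy, thermal energy and the pressure-volume term. Enthalpy brings a barrier in enthalpy above the separated molecules at ωB97M-V/def2-TZVP//B3LYP-D3(BJ)/def2-SVP in the gas phase that comes to 25.7 kcal/mol. Free energy brings a barrier in free energy (harmonic, 1 atm) above the separated molecules at ωB97M-V/def2-TZVP//B3LYP-D3(BJ)/def2-SVP in the gas phase that comes to 37.9 kcal/mol. Treating the low modes after Grimme gives a barrier in free energy (low modes after Grimme, 1 atm) above the separated molecules at ωB97M-V/def2-TZVP//B3LYP-D3(BJ)/def2-SVP in the gas phase that comes to 39.3 kcal/mol. A change of standard state gives a barrier in free energy (harmonic, 1 M) above the separated molecules at ωB97M-V/def2-TZVP//B3LYP-D3(BJ)/def2-SVP in the gas phase that comes to 36.0 kcal/mol. The same change with the Grimme treatment gives a barrier in free energy (low modes after Grimme, 1 M) above the separated molecules at ωB97M-V/def2-TZVP//B3LYP-D3(BJ)/def2-SVP in the gas phase that comes to 37.4 kcal/mol.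

Now the starting point of the count. The two partners also form a complex, and from that minimum the step has a barrier in electronic energy above the complex of the two partners at ωB97M-V/def2-TZVP//B3LYP-D3(BJ)/def2-SVP in the gas phase that comes to 28.9 kcal/mol. Counted from the complex of the two partners the barrier in electronic energy at B3LYP-D3(BJ)/def2-SVP in the gas phase is 6.2 kcal/mol higher than counted from the separated molecules. Keep basis-set superposition in mind: with a double-zeta basis, partners that sit close use each other's basis functions, so the complex and the saddle point both come out a few kcal/mol too low relative to the separated molecules.

Last comes where the step leads. The path ends with a -51.7 kcal/mol reaction energy in electronic energy between the minima at the two ends of the path at ωB97M-V/def2-TZVP//B3LYP-D3(BJ)/def2-SVP in the gas phase. The step also has a -56.0 kcal/mol reaction energy in electronic energy between the minima at the two ends of the path at B3LYP-D3(BJ)/def2-SVP in the gas phase. The two sides show a -55.5 kcal/mol reaction energy in electronic energy between the separate, relaxed molecules of the two sides at ωB97M-V/def2-TZVP//B3LYP-D3(BJ)/def2-SVP in the gas phase. The blind forecast of -52.0 kcal/mol for the reaction energy in electronic energy between the separate, relaxed molecules of the two sides at ωB97M-V/def2-TZVP//B3LYP-D3(BJ)/def2-SVP in the gas phase lies 3.5 kcal/mol over the calculated value.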